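`C[C:6]#[N+:1][N-:7]c1ccccc1.COC[C:9]#[N:8]`

The groups on the reacting atoms can be read off the drawings: C6 carries a methyl group, N7 a phenyl ring, and C9 the group that varies. The shared partner is `C[C:6]#[N+:1][N-:7]c1ccccc1`, in which N1 stands between C6 and N7. C9 and N8 make up the cyano group of the other partner, `COC[C:9]#[N:8]` in the methoxymethyl member and `FC(F)(F)[C:9]#[N:8]` in the trifluoromethyl member. The methoxymethyl reaction as drawn is `C[C:6]#[N+:1][N-:7]c1ccccc1.COC[C:9]#[N:8]>>COC[c:9]1[n:7](-c2ccccc2)[n:1][c:6](C)[n:8]1`. Two bonds form, C6-N8 and N7-C9. The ring of the drawn product has five atoms. The varied group thus sits directly on an atom that receives a new bond, and N8, the end of the other new bond, is bonded to that same atom.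

What does this one change do to the barrier? And what happens at each new bond, at the substituted carbon and at its neighbour? As the convention for energies, here the level is ωB97M-V/def2-TZVP//B3LYP-D3(BJ)/def2-SVP in the gas phase, energies are told in electronic energy and a barrier is measured from the separated molecules, save where something else is named. In the calculation, going from the trifluoromethyl member to the methoxymethyl member raises the barrier in electronic energy above the separated molecules at ωB97M-V/def2-TZVP//B3LYP-D3(BJ)/def2-SVP in the gas phase by 2.5 kcal/mol, from -0.1 kcal/mol to 2.4 kcal/mol.

For the transition states, the charges are IAO charges and the bond orders are of Wiberg's kind, in the IAO basis, at B3LYP-D3(BJ)/def2-SVP. On their position along the path, the transition state is early in both members. Start with the bond on the carbon that bears the varied group, where N7-C9 at the transition state of the methoxymethyl member, 2.31 Å, is longer than that bond at the transition state of the trifluoromethyl member, 2.22 Å. Then comes the bond at the neighbouring nitrogen, where C6-N8 at the transition state of the trifluoromethyl member, 2.24 Å, is longer than that bond at the transition state of the methoxymethyl member, 2.12 Å.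

How evenly do the two bonds change within each member? In the methoxymethyl member, N7-C9 at the transition state of the methoxymethyl member, 2.31 Å, is longer than C6-N8, 2.12 Å; on progress, at the transition state of the methoxymethyl member, C6-N8 and N7-C9 are about equally far along. In the trifluoromethyl member, C6-N8 at the transition state of the trifluoromethyl member, 2.24 Å, and N7-C9, 2.22 Å, are about the same; on progress, at the transition state of the trifluoromethyl member, N7-C9 and C6-N8 are about equally far along.

What charge do the atoms of the cyano group carry at this point? Here the charge on C9 at the transition state of the methoxymethyl member, 0.13 e, is more positive than that at the transition state of the trifluoromethyl member, 0.08 e, and the charge on N8 at the transition state of the methoxymethyl member, -0.28 e, is more negative than that at the transition state of the trifluoromethyl member, -0.25 e. On the other partner, the charge on N7 at the transition state of the trifluoromethyl member, -0.23 e, is more positive than that at the transition state of the methoxymethyl member, -0.26 e, and the charge on C6 at the transition state of the trifluoromethyl member, 0.15 e, and that at the transition state of the methoxymethyl member, 0.16 e, are about the same.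

Where the step ends, the reaction energy in electronic energy between the separate, relaxed molecules of the two sides at ωB97M-V/def2-TZVP//B3LYP-D3(BJ)/def2-SVP in the gas phase for the methoxymethyl member, -85.2 kcal/mol, is higher than that for the trifluoromethyl member, -90.0 kcal/mol. The calculation supplies a second pair of barriers, and there the barrier in electronic energy above the separated molecules at B3LYP-D3(BJ)/def2-SVP in the gas phase for the trifluoromethyl member, -3.2 kcal/mol, is lower than that for the methoxymethyl member, -0.3 kcal/mol.

And the bond lengths at the transition state, beside the barrier?

In this pair the lower barrier in electronic energy above the separated molecules at ωB97M-V/def2-TZVP//B3LYP-D3(BJ)/def2-SVP in the gas phase goes with the longer C6-N8 distance at the transition state.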